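Two bonds have to be made in this step, so we write it out in full: `CC(C)/[CH:8]=[S+:9]/[O-:7].C[C:6]#[C:3]c1ncco1>>CC(C)[C@@H:8]1[S:9][O:7][C:3](c2ncco2)=[C:6]1C`. C8-C6 forms and O7-C3 forms. C8-S9 drops to a single bond, and C6-C3 drops to a double bond. C8, S9, O7, C3 and C6 end up in a five-membered ring, with the isopropyl group on C8, the methyl group on C6 and the oxazole ring on C3.

The step drawn here, read from left to right, is a 1,3-dipolar cycloaddition of a sulfine (a thiocarbonyl oxide) to an alkyne.

Now we want a number for the climb, and our questions start here. How high is the barrier? Which barrier do we mean, once we leave the bare electronic energy for the other kinds of energy? How far does it move when the same geometries go to other levels, and what does a continuum solvent do to it?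

Our convention for the board: the level is ωB97M-V/def2-TZVP//B3LYP-D3(BJ)/def2-SVP in the gas phase and the energies are given in electronic energy, unless something else is named; a barrier is counted from the complex of the two partners. For this step the calculation finds a barrier of 28.5 kcal/mol in electronic energy above the complex of the two partners at ωB97M-V/def2-TZVP//B3LYP-D3(BJ)/def2-SVP in the gas phase.

We take the kinds of energy one at a time. Zero-point energy comes in first, and we write down a barrier of 29.0 kcal/mol in electronic energy with zero-point energy above the complex of the two partners at ωB97M-V/def2-TZVP//B3LYP-D3(BJ)/def2-SVP in the gas phase. Beside it we note that going from electronic energy to electronic energy with zero-point energy at B3LYP-D3(BJ)/def2-SVP in the gas phase moves the barrier, counted from the complex of the two partners, by 0.5 kcal/mol, which counts as about the same. Enthalpy is the next kind, with a barrier of 27.8 kcal/mol in enthalpy above the complex of the two partners at ωB97M-V/def2-TZVP//B3LYP-D3(BJ)/def2-SVP in the gas phase. We keep the matching shift in view as well: going from electronic energy to enthalpy at B3LYP-D3(BJ)/def2-SVP in the gas phase moves the barrier, counted from the complex of the two partners, by 0.7 kcal/mol, which counts as about the same.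

The free energy of activation is the free energy of the saddle point minus that of the starting minimum, the quantity that transition state theory places in the exponent of the rate constant. Free energy then brings a barrier of 32.2 kcal/mol in free energy (harmonic, 1 atm) above the complex of the two partners at ωB97M-V/def2-TZVP//B3LYP-D3(BJ)/def2-SVP in the gas phase. On our second line, going from electronic energy to free energy (harmonic, 1 atm) at B3LYP-D3(BJ)/def2-SVP in the gas phase raises the barrier, counted from the complex of the two partners, by 3.8 kcal/mol. The treatment of the low modes comes next, and there we have a barrier of 30.8 kcal/mol in free energy (low modes after Grimme, 1 atm) above the complex of the two partners at ωB97M-V/def2-TZVP//B3LYP-D3(BJ)/def2-SVP in the gas phase. Beside it we also note that going from electronic energy to free energy (low modes after Grimme, 1 atm) at B3LYP-D3(BJ)/def2-SVP in the gas phase raises the barrier, counted from the complex of the two partners, by 2.3 kcal/mol. The standard state is the last thing we change, and we write down a barrier of 32.2 kcal/mol in free energy (harmonic, 1 M) above the complex of the two partners at ωB97M-V/def2-TZVP//B3LYP-D3(BJ)/def2-SVP in the gas phase. With the low modes treated as before, we arrive at a barrier of 30.8 kcal/mol in free energy (low modes after Grimme, 1 M) above the complex of the two partners at ωB97M-V/def2-TZVP//B3LYP-D3(BJ)/def2-SVP in the gas phase.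

Now we keep the geometries and swap the level. The barrier in electronic energy above the complex of the two partners in the gas phase, always with the saddle point and the minima on both sides as optimised at B3LYP-D3(BJ)/def2-SVP, comes to 20.6 kcal/mol at B3LYP-D3(BJ)/def2-SVP, 25.3 kcal/mol at B3LYP-D3(BJ)/def2-TZVP, 29.1 kcal/mol at M06-2X/def2-TZVP, 19.6 kcal/mol at PBE0-D3(BJ)/def2-SVP and 28.5 kcal/mol at ωB97M-V/def2-TZVP. We take the shifts one by one, and going from B3LYP-D3(BJ)/def2-SVP to B3LYP-D3(BJ)/def2-TZVP//B3LYP-D3(BJ)/def2-SVP, in electronic energy in the gas phase, raises the barrier, counted from the complex of the two partners, by 4.6 kcal/mol. On the next line, going from B3LYP-D3(BJ)/def2-SVP to M06-2X/def2-TZVP//B3LYP-D3(BJ)/def2-SVP, in electronic energy in the gas phase, raises the barrier, counted from the complex of the two partners, by 8.4 kcal/mol.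

The continuum models come at the end of the list: going from the gas phase to a conductor-like polarizable continuum model of acetonitrile at B3LYP-D3(BJ)/def2-SVP, in electronic energy, moves the barrier, counted from the complex of the two partners, by 0.0 kcal/mol, which counts as about the same, and going from the gas phase to the SMD (solvation model based on density) continuum model of acetonitrile at B3LYP-D3(BJ)/def2-SVP, in electronic energy, moves the barrier, counted from the complex of the two partners, by 0.0 kcal/mol, which counts as about the same. For the other solvent, going from the gas phase to a conductor-like polarizable continuum model of toluene at B3LYP-D3(BJ)/def2-SVP, in electronic energy, moves the barrier, counted from the complex of the two partners, by 0.1 kcal/mol, which counts as about the same, and going from the gas phase to the SMD (solvation model based on density) continuum model of toluene at B3LYP-D3(BJ)/def2-SVP, in electronic energy, moves the barrier, counted from the complex of the two partners, by 0.2 kcal/mol, which counts as about the same.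

That leaves the place where the step leads. This step ends with a reaction energy of -47.7 kcal/mol in electronic energy between the minima at the two ends of the path at ωB97M-V/def2-TZVP//B3LYP-D3(BJ)/def2-SVP in the gas phase. It also carries a reaction energy of -56.7 kcal/mol in electronic energy between the minima at the two ends of the path at B3LYP-D3(BJ)/def2-SVP in the gas phase.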